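`COC[C:6](COC)=[S+:9][O-:2].C[C:3]#[CH:8]`

Notes on this step, starting from the drawing. C6 carries two methoxymethyl groups, each joined through its methylene carbon, and has no hydrogen on it. C6 is double-bonded to S9, and S9 is bonded to O2; S9 holds the formal plus charge and O2 the formal minus. On the other partner C3 carries a methyl group and C8 a single hydrogen, so this is a terminal triple bond with two different ends. The whole step as drawn: `COC[C:6](COC)=[S+:9][O-:2].C[C:3]#[CH:8]>>COC[C:6]1(COC)[S:9][O:2][C:3](C)=[CH:8]1`.

The step drawn here, read from left to right, is a 1,3-dipolar cycloaddition of a sulfine (a thiocarbonyl oxide) to an alkyne.

Two bonds form, C6-C8 and O2-C3. C6-S9 drops to a single bond, and C8-C3 stands as a triple bond on the left and a double bond on the right. S9 and O2 stay joined on both sides of the arrow, and the formal charges are gone on the right. The product holds a five-membered ring. Going round it: C6, S9, O2, C3, C8, and back to C6. C3 keeps its methyl group, C8 keeps its hydrogen and C6 keeps both methoxymethyl groups, so C6 is the ring carbon with two side chains. What the drawing leaves open is how the path runs between the two ends.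

For what comes next, the level is B3LYP-D3(BJ)/def2-SVP in the gas phase and the energies are given in electronic energy, unless something else is named; a barrier is counted from the complex of the two partners. Also, by bond order is meant the Wiberg bond order in the IAO basis.

The atoms to watch are C6 and C8, and O2 and C3. 2% into the stretch of the path in which the bonds change, the electronic energy at B3LYP-D3(BJ)/def2-SVP in the gas phase stands at 9.2 kcal/mol above the complex of the two partners; C6-C8 is 2.58 Å long (bond order 0.07), O2-C3 is 2.64 Å long (0.05).

Where does the transition state lie? The transition state comes at 36% of the stretch of the path in which the bonds change. And by bond order, how far along is it? The two forming bonds have made 30% of their change in bond order at the transition state, on average: by that measure (under 40% early, over 60% late) it is early; where it lies on the way, in per cent of the stretch, is another measure.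

How high is the transition state? The calculation gives a 17.2 kcal/mol barrier in electronic energy above the complex of the two partners at B3LYP-D3(BJ)/def2-SVP in the gas phase. Beside it stands a 24.5 kcal/mol barrier in electronic energy above the complex of the two partners at ωB97M-V/def2-TZVP//B3LYP-D3(BJ)/def2-SVP in the gas phase.

The path runs in one stage. Do C6-C8 and O2-C3 change together or one after the other? Along the path C6-C8 changes before O2-C3. At which points of the stretch is each of them half changed? C6-C8 is half changed at 44% of the stretch of the path in which the bonds change, and O2-C3 is half changed at 59% of that stretch.

Now C6-C8 and O2-C3 once more. 75% into the stretch of the path in which the bonds change, the electronic energy at B3LYP-D3(BJ)/def2-SVP in the gas phase stands at 12.4 kcal/mol below the complex of the two partners; C6-C8 is 1.68 Å long (bond order 0.89), O2-C3 is 1.82 Å long (0.73).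

At 75% of that stretch the path is not yet at its end: the energy there lies 41.5 kcal/mol above the minimum at the product end of the path. The step has a reaction energy of -53.9 kcal/mol in electronic energy between the minima at the two ends of the path at B3LYP-D3(BJ)/def2-SVP in the gas phase. Oxidised sulfur needs a larger basis than def2-SVP. B3LYP-D3(BJ)/def2-SVP puts this step's reaction energy too low: on the same geometries ωB97M-V/def2-TZVP gives -45.2 kcal/mol.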